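The question is how high the barrier of the step `C[C@H:4]1[CH:8]=[C:5](c2ccccc2)[CH2:1][S:9]1(=O)=O>>C/[CH:4]=[CH:8]/[C:5](c1ccccc1)=[CH2:1].O=[S:9]=O` is, and what that number counts.

The reactant is a five-membered ring. As drawn, C4 carries a methyl group and is bonded to S9, which carries two oxygens. C1 is a methylene group between S9 and C5, and C5 carries a phenyl group. C8 stands between C4 and C5 and is double-bonded to C5. The C4-S9 and C1-S9 bonds break. C4-C8 rises to a double bond, C5-C1 rises to a double bond, and C8-C5 drops to a single bond.

As drawn, from left to right, this step is a cheletropic loss of sulfur dioxide from a 3-sulfolene to a diene.

The forecaster reasoned that the carbon-sulfur bonds were fairly weak. It expected the phenyl group on C5 to stabilise the transition state and the product through conjugation. The forecaster judged that a twist of the phenyl ring would limit this benefit. The methyl group on C4 should help the developing double bond slightly. Both groups should ease the climb relative to the unsubstituted ring. The forecaster reasoned that the step should be uphill in electronic energy. It expected conjugation with the phenyl ring to reduce that penalty. The forecaster guessed a value for the barrier and an endothermic reaction energy.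

Unless something else is named, an energy here is an electronic energy at ωB97M-V/def2-TZVP on geometries from B3LYP-D3(BJ)/def2-SVP in the gas phase, and a barrier is counted from the reactant at its lowest located minimum. The calculation gives a barrier of 32.5 kcal/mol in electronic energy above the reactant at its lowest located minimum at ωB97M-V/def2-TZVP//B3LYP-D3(BJ)/def2-SVP in the gas phase. On the height of the saddle point, the blind forecast of 32.0 kcal/mol for the barrier in electronic energy above the reactant at its lowest located minimum at ωB97M-V/def2-TZVP//B3LYP-D3(BJ)/def2-SVP in the gas phase lies 0.5 kcal/mol under the calculated value and counts as a hit.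

What happens to this figure from one kind of energy to the next? Zero-point energy comes first, with a barrier of 30.3 kcal/mol in electronic energy with zero-point energy above the reactant at its lowest located minimum at ωB97M-V/def2-TZVP//B3LYP-D3(BJ)/def2-SVP in the gas phase. Enthalpy brings a barrier of 30.7 kcal/mol in enthalpy above the reactant at its lowest located minimum at ωB97M-V/def2-TZVP//B3LYP-D3(BJ)/def2-SVP in the gas phase. Free energy comes next, with a barrier of 29.5 kcal/mol in free energy (harmonic, 1 atm) above the reactant at its lowest located minimum at ωB97M-V/def2-TZVP//B3LYP-D3(BJ)/def2-SVP in the gas phase. A standard state is the reference concentration or pressure to which the free energy of a dissolved species is referred. The molar standard state gives a barrier of 29.5 kcal/mol in free energy (harmonic, 1 M) above the reactant at its lowest located minimum at ωB97M-V/def2-TZVP//B3LYP-D3(BJ)/def2-SVP in the gas phase. With the low modes treated apart, the count stands at a barrier of 29.7 kcal/mol in free energy (low modes after Grimme, 1 atm) above the reactant at its lowest located minimum at ωB97M-V/def2-TZVP//B3LYP-D3(BJ)/def2-SVP in the gas phase. The molar counterpart of that treatment is a barrier of 29.7 kcal/mol in free energy (low modes after Grimme, 1 M) above the reactant at its lowest located minimum at ωB97M-V/def2-TZVP//B3LYP-D3(BJ)/def2-SVP in the gas phase.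

A second starting point of the count brings a barrier of 32.5 kcal/mol in electronic energy above the minimum at the reactant end of the path at ωB97M-V/def2-TZVP//B3LYP-D3(BJ)/def2-SVP in the gas phase.

Where does the step lead? The path ends on a 1.6 kcal/mol reaction energy in electronic energy between the minima at the two ends of the path at B3LYP-D3(BJ)/def2-SVP in the gas phase. Its two ends also carry a 14.4 kcal/mol reaction energy in electronic energy between the minima at the two ends of the path at ωB97M-V/def2-TZVP//B3LYP-D3(BJ)/def2-SVP in the gas phase. The two separate products show an 18.5 kcal/mol reaction energy in electronic energy between the separate, relaxed molecules of the two sides at ωB97M-V/def2-TZVP//B3LYP-D3(BJ)/def2-SVP in the gas phase. The blind forecast of 12.0 kcal/mol for the reaction energy in electronic energy between the separate, relaxed molecules of the two sides at ωB97M-V/def2-TZVP//B3LYP-D3(BJ)/def2-SVP in the gas phase lies 6.5 kcal/mol under the calculated value.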